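In the reaction `Cl[C:7]#[N+:4][O-:9].CN(C)C(=O)[C:8]#[N:3]>>CN(C)C(=O)[c:8]1[o:9][n:4][c:7](Cl)[n:3]1`, a chlorine atom sits on C7 of the nitrile oxide and a dimethylamide group, joined through its carbonyl carbon, sits on C8 of the nitrile. As drawn, from left to right, this step is a 1,3-dipolar cycloaddition of a nitrile oxide to a nitrile. The nitrile oxide is drawn as the chain C7, N4, O9, with a triple bond C7-N4, a single bond N4-O9, a formal positive charge on N4 and a formal negative charge on O9. In the nitrile, C8 and N3 share a triple bond, and N3 carries no further group. The product is one neutral molecule built on a five-membered ring, in the sequence O9, N4, C7, N3, C8. Two bonds are new on the product side: C7-N3 forms between the carbon of the nitrile oxide and the nitrogen of the nitrile, and O9-C8 forms between the oxygen of the nitrile oxide and the carbon of the nitrile. No bond breaks as drawn. C7-N4 and N3-C8, each a triple bond on the reactant side, are double bonds when the ring is drawn with localised bonds. The formal charges on N4 and O9 are absent from the product. The energies are electronic, in the gas phase; the geometries come from B3LYP-D3(BJ)/def2-SVP and stay the same at both levels; by reaction energy is meant the difference between the separate, relaxed molecules of the two sides. From B3LYP-D3(BJ)/def2-SVP to B3LYP-D3(BJ)/def2-TZVP this step's reaction energy goes from -61.9 kcal/mol to -56.4 kcal/mol; the shift is +5.5 kcal/mol. Over 66 counted steps of this class, the median shift is +5.7 kcal/mol and eight of ten fall between +4.7 kcal/mol and +6.2 kcal/mol; this step is among those counted and lies inside that span. With a further step of this class in hand, the reaction energy at B3LYP-D3(BJ)/def2-TZVP is estimated as the one at B3LYP-D3(BJ)/def2-SVP plus 5.7 kcal/mol, give or take 1.0 kcal/mol (how far the span above reaches from its median); the margin is on the shift between the two levels alone, not on how accurate either level is. For this step the rule yields -61.9 kcal/mol plus 5.7 kcal/mol, that is -56.2 kcal/mol, against -56.4 kcal/mol at B3LYP-D3(BJ)/def2-TZVP; 0.2 kcal/mol apart, inside the margin.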